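The reaction `C[C:1](C)([OH:8])[CH:7](N)[C:9](C)(C)C>>C[C:1](C)([CH:7](N)[OH:8])[C:9](C)(C)C` asks for four bond changes: C1-C9 and C7-O8 form, and C9-C7 and C1-O8 break. In the reactant, C7 bears the amino group and one hydrogen and has two carbon neighbours, C1 and C9. C1 carries two methyl groups and the hydroxyl oxygen O8, and C9 carries three methyl groups. In the product, C1 holds its two methyl groups and C9, while C7 holds the amino group and O8 on one carbon. C1 and C7 are joined on both sides of the arrow. C9 with its methyl groups and the hydroxyl group have therefore traded places between C1 and C7, and reactant and product are isomers.

In the calculation, the reacting atoms C1, C9, C7 and O8 form a ring of four atoms at the transition state. The drawing leaves two matters open: where along the path that transition state lies, and whether the four bonds change together or one after the other.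

In what comes, charges are IAO charges and bond orders are Wiberg bond orders in the IAO basis. Likewise, barriers are counted from the minimum at the reactant end of the path; unless something else is named they are given in electronic energy, in the gas phase, at B3LYP-D3(BJ)/def2-SVP. Along the climb, the pair to watch is C9-C7 and C1-O8: at 25% of the stretch of the path in which the bonds change the electronic energy at B3LYP-D3(BJ)/def2-SVP in the gas phase is 69.0 kcal/mol above the minimum at the reactant end of the path, with C1-C9 at 2.62 Å (bond order 0.05), C7-O8 at 2.40 Å (0.03), C9-C7 at 2.18 Å (0.58), C1-O8 at 1.86 Å (0.65).

Where does the transition state lie? The transition state comes at 47% of the stretch of the path in which the bonds change. And how far have the bond changes come there? Judged by how far the bond changes have come at the transition state, 49% on average (under 40% early, over 60% late), the transition state is central; the per cent of the stretch says where it lies on the way, which is another measure. How high does it stand? The calculation gives a barrier in electronic energy above the minimum at the reactant end of the path at B3LYP-D3(BJ)/def2-SVP in the gas phase that comes to 88.6 kcal/mol. Beside it stands a barrier in electronic energy above the minimum at the reactant end of the path at ωB97M-V/def2-TZVP//B3LYP-D3(BJ)/def2-SVP in the gas phase that comes to 97.0 kcal/mol.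

Attention now turns to C1-C9 and C7-O8: at 50% of the stretch of the path in which the bonds change the electronic energy at B3LYP-D3(BJ)/def2-SVP in the gas phase is 88.2 kcal/mol above the minimum at the reactant end of the path, with C1-C9 at 2.38 Å (bond order 0.34), C7-O8 at 2.23 Å (0.19), C9-C7 at 2.43 Å (0.18), C1-O8 at 2.17 Å (0.18). At 50% of that stretch the path is not yet at its end: the energy there lies 91.2 kcal/mol above the minimum at the product end of the path. For the whole step the calculation returns a -3.0 kcal/mol reaction energy in electronic energy between the minima at the two ends of the path at B3LYP-D3(BJ)/def2-SVP in the gas phase.

Do the four bonds change together or one after the other? Along the path C1-O8 changes before C1-C9, and along the path C9-C7 changes before C7-O8. In the same way, along the path C1-C9 lags behind C9-C7, and along the path C7-O8 lags behind C1-O8. How far along the stretch does each bond pass the middle of its change? C9-C7 reaches half of its change at 32% of the stretch of the path in which the bonds change, and C1-O8 reaches half of its change at 35% of that stretch. Likewise, C1-C9 reaches half of its change at 57% of that stretch, and C7-O8 reaches half of its change at 68% of that stretch. Along the path the bonds change in one stage.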